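I start with the drawing: `C=CC[N:7]=[N+:1]=[N-:4].C/[CH:3]=[CH:6]/OC(F)(F)F>>C=CC[N:7]1[N:1]=[N:4][C@H:3](C)[C@H:6]1OC(F)(F)F`. N7 carries the allyl chain, and the double bond of that chain stays as it is on both sides. C3 carries a methyl group. C6 carries a trifluoromethoxy group through its oxygen.

As drawn, from left to right, this step is a 1,3-dipolar cycloaddition of an azide to an alkene.

I read the changes off the structures. N7-C6 forms. N4-C3 forms. C6-C3 drops to a single bond, and N7-N1 drops to a single bond. N7, N1, N4, C3 and C6 make up the five-membered ring of the product. The methyl group ends up on C3, bonded to N4's side of the ring, and the trifluoromethoxy group on C6, bonded to N7's side. At the saddle point the reacting atoms form a ring of five atoms.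

I have one set of geometries: the saddle point and the minima on both sides are optimised at B3LYP-D3(BJ)/def2-SVP. Every other level here is a single point on those geometries. Two questions are open. How high is the barrier? How far does that number differ from one level to the next?

I fix the convention now: unless something else is named, barriers are counted from the separated molecules and given in electronic energy, in the gas phase, at B3LYP-D3(BJ)/def2-SVP. The calculation arrives at a barrier that comes to 14.8 kcal/mol above the separated molecules, in electronic energy at B3LYP-D3(BJ)/def2-SVP in the gas phase. The whole step carries a reaction energy of -33.0 kcal/mol between the separate, relaxed molecules of the two sides, in electronic energy at B3LYP-D3(BJ)/def2-SVP in the gas phase.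

I go one functional at a time, one basis set after another. Here I find a barrier that comes to 20.9 kcal/mol above the separated molecules, in electronic energy at B3LYP-D3(BJ)/def2-TZVP//B3LYP-D3(BJ)/def2-SVP in the gas phase. For the whole step I get a reaction energy of -25.0 kcal/mol between the separate, relaxed molecules of the two sides, in electronic energy at B3LYP-D3(BJ)/def2-TZVP//B3LYP-D3(BJ)/def2-SVP in the gas phase. Set against B3LYP-D3(BJ)/def2-SVP, B3LYP-D3(BJ)/def2-TZVP//B3LYP-D3(BJ)/def2-SVP raises the barrier, counted from the separated molecules, by 6.1 kcal/mol; both barriers are in electronic energy in the gas phase.

Now another functional. This single point yields a barrier that comes to 17.6 kcal/mol above the separated molecules, in electronic energy at M06-2X/6-31G(d)//B3LYP-D3(BJ)/def2-SVP in the gas phase. The step carries a reaction energy of -39.8 kcal/mol between the separate, relaxed molecules of the two sides, in electronic energy at M06-2X/6-31G(d)//B3LYP-D3(BJ)/def2-SVP in the gas phase. Set against B3LYP-D3(BJ)/def2-SVP, M06-2X/6-31G(d)//B3LYP-D3(BJ)/def2-SVP raises the barrier, counted from the separated molecules, by 2.8 kcal/mol; both barriers are in electronic energy in the gas phase.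

I change the basis set. I note a barrier that comes to 24.2 kcal/mol above the separated molecules, in electronic energy at M06-2X/def2-TZVP//B3LYP-D3(BJ)/def2-SVP in the gas phase. Beside it stands a reaction energy of -31.6 kcal/mol between the separate, relaxed molecules of the two sides, in electronic energy at M06-2X/def2-TZVP//B3LYP-D3(BJ)/def2-SVP in the gas phase. Set against B3LYP-D3(BJ)/def2-SVP, M06-2X/def2-TZVP//B3LYP-D3(BJ)/def2-SVP raises the barrier, counted from the separated molecules, by 9.4 kcal/mol; both barriers are in electronic energy in the gas phase.

One more functional remains on my list. I write down a barrier that comes to 25.0 kcal/mol above the separated molecules, in electronic energy at ωB97X-D/def2-TZVP//B3LYP-D3(BJ)/def2-SVP in the gas phase. With it goes a reaction energy of -32.0 kcal/mol between the separate, relaxed molecules of the two sides, in electronic energy at ωB97X-D/def2-TZVP//B3LYP-D3(BJ)/def2-SVP in the gas phase. Set against B3LYP-D3(BJ)/def2-SVP, ωB97X-D/def2-TZVP//B3LYP-D3(BJ)/def2-SVP raises the barrier, counted from the separated molecules, by 10.2 kcal/mol; both barriers are in electronic energy in the gas phase.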